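Which bonds have to be made and broken to take `[OH+]=C([CH:4]=[CH2:7])/[C:5](F)=[CH:3]/Cl>>OC1=[C:5](F)[C@@H:3](Cl)[CH2:7][CH+:4]1` from left to right, and how high is the barrier?

As drawn, from left to right, this step is a Nazarov cyclisation.

C7-C3 forms, and this is the one new bond. Bond orders change as well: C7-C4 drops to a single bond, C5-C3 drops to a single bond, the carbon-oxygen double bond drops to a single bond, and the bond from the carbonyl carbon to C5 rises to a double bond. No bond breaks outright.

Now look at what carries these bonds. The reactant is a cation, a ketone protonated at oxygen, with the positive formal charge drawn on that oxygen. The carbon bearing the oxygen has no label; call it the central carbon. It stands between two arms. One arm is a vinyl group: C4 is bonded to the central carbon and holds one hydrogen, and C7 is the methylene end. In the other arm, C5 is bonded to the central carbon and bears the fluorine, while C3 at the outer end bears the chlorine and one hydrogen. As drawn, the chlorine stands trans to the central carbon across the C5-C3 double bond, and so cis to the fluorine. C7 and C3 are the two outer ends, so a bond between them closes a ring.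

The product is a five-membered ring made of the central carbon, C5, C3, C7 and C4. C3 is now a stereocentre, bearing chlorine and hydrogen in the configuration drawn, and C7 is a ring methylene. C4 holds one hydrogen and the positive formal charge. The central carbon bears a hydroxyl group and a double bond to C5, which still bears the fluorine.

Both barriers count from the reactant at its lowest located minimum, at B3LYP-D3(BJ)/def2-SVP in the gas phase, with geometries and harmonic frequencies of that level; in this class one molecule passes through the saddle point. Added here is the change in zero-point energy, the energy that a molecule's vibrations keep even at absolute zero. This reaction's barrier: 23.1 kcal/mol in electronic energy, 22.6 kcal/mol with zero-point energy; the correction is -0.5 kcal/mol. 133 reactions counted for the class: a median correction of -0.8 kcal/mol, four in five between -1.0 kcal/mol and -0.5 kcal/mol. For a further reaction of the class: its electronic barrier less 0.8 kcal/mol, margin 0.3 kcal/mol: enough in at least four of five counted reactions. Here: 22.3 kcal/mol with the median correction, 22.6 kcal/mol by the calculation: 0.3 kcal/mol apart, inside the margin.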